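`C/[N:4]=[N+:1](\C)[N-:3]C(=O)C(F)(F)F.Cl[C:6]#[CH:7]>>C[N:4]1[N:1](C)[N:3](C(=O)C(F)(F)F)[C:6](Cl)=[CH:7]1`

`C/[N:4]=[N+:1](\C)[N-:3]c1ccc(F)cc1.Cl[C:6]#[CH:7]>>C[N:4]1[N:1](C)[N:3](c2ccc(F)cc2)[C:6](Cl)=[CH:7]1`

Each of the two reactions drawn here, read from left to right, is a 1,3-dipolar cycloaddition of an azimine to an alkyne.

The trifluoroacetyl member and the 4-fluorophenyl member differ in one group, the substituent on N3; the rest of the two drawings is the same. Each azimine is a chain of three nitrogen atoms, N4, N1 and N3. N4 carries a methyl group and is double-bonded to N1. N1 carries the second methyl group and the formal positive charge, and N3 carries the formal negative charge. In the trifluoroacetyl member, N3 is bonded to a carbonyl carbon, which in turn bears a carbon with three fluorine atoms. In the 4-fluorophenyl member, N3 is bonded to a carbon of a benzene ring, with fluorine on the ring carbon opposite. The alkyne partner is chloroacetylene in both members: C6 bears the chlorine, C7 bears the hydrogen, and a triple bond joins them.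

Two bonds form, N4-C7 and N3-C6, and no bond breaks. N4-N1 drops to a single bond, and C7-C6 drops to a double bond. The varied group is attached directly to N3, a reacting atom that gains a bond. Each product is a neutral five-membered ring that runs N4, N1, N3, C6, C7 and back to N4. It holds three nitrogen atoms and two carbon atoms, with methyl groups on N4 and N1, the varied group on N3, and chlorine on C6.

Either member's barrier starts from the separated molecules; no lower barrier is named where the two lie within 1.0 kcal/mol; both levels are asked on one set of geometries, optimised at B3LYP-D3(BJ)/def2-SVP; every barrier below is an electronic energy in the gas phase. At M06-2X/def2-TZVP the barrier is 15.7 kcal/mol for the trifluoroacetyl member and 17.2 kcal/mol for the 4-fluorophenyl member; the gap is 1.5 kcal/mol, and the lower barrier is the trifluoroacetyl member's. For the trifluoroacetyl member the barrier at ωB97M-V/def2-TZVP is 13.9 kcal/mol, for the 4-fluorophenyl member it is 15.9 kcal/mol, a gap of 2.0 kcal/mol with the trifluoroacetyl member as the lower. The barriers move by -1.8 kcal/mol for the trifluoroacetyl member and by -1.3 kcal/mol for the 4-fluorophenyl member between M06-2X/def2-TZVP and ωB97M-V/def2-TZVP: the gap (the 4-fluorophenyl member's barrier less the trifluoroacetyl member's) goes from +1.5 kcal/mol to +2.0 kcal/mol and so moves by 0.5 kcal/mol. For the 570 pairs counted in this class, which 377 reactions make up, a gap moves by 0.4 kcal/mol in the median where a barrier moves by 1.0 kcal/mol (sizes alone), and by 0.8 kcal/mol or less in eight pairs of ten; counted over the 402 pairs whose gap is called at M06-2X/def2-TZVP: the same order at ωB97M-V/def2-TZVP in 358, the other order in none, too close to call in 44; the count holds this pair too. With a further pair of the class in view, the estimate of the gap at ωB97M-V/def2-TZVP is the gap at M06-2X/def2-TZVP, to within 0.8 kcal/mol in eight cases of ten; a barrier by itself moves by 1.0 kcal/mol in the median, at least twice as far as a gap (0.4 kcal/mol); what is counted is how the change of level carries through a pair, not the error of either level. With 0.5 kcal/mol, the move of this pair's gap lies within the 0.8 kcal/mol that eight of ten keep; the trifluoroacetyl member has the lower barrier at M06-2X/def2-TZVP and at ωB97M-V/def2-TZVP alike: the order holds.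

How often such an estimate holds was counted on some computed cases of the class; for further cases it may hold less often.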